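The step as drawn: `C1CN(CC[N:3]1Cc1n2cnc(cc2nc1C)C)c1ccccc1.C[CH2:9][Br:2]>>c1(C)ncn2c(nc(C)c2C[N+:3]2(CCN(CC2)c2ccccc2)[CH2:9]C)c1.[Br-:2]`. N3 carries three carbons: two belong to its own ring, and the third is a methylene group that ties it to the fused ring system. The ring around N3 holds a second nitrogen, and that nitrogen bears a phenyl group. C9 carries a methyl group and Br2. N3-C9 forms and C9-Br2 breaks. In the product N3 bears four carbons and a formal positive charge, and the bromine stands apart as bromide. In kind, the step is a halide displacement at carbon by a tertiary amine.

How high is the barrier of this step? Which kind of energy does that number mean, and from where is it counted? For the figures below, values are gas-phase electronic energy, measured from the separated molecules, except where stated. Behind structures and energies stands a neural network potential named OrbMol v2.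

The calculation gives the step a 29.7 kcal/mol barrier, in electronic energy, above the isolated molecules. That is the bare figure, with no vibrations in it. What happens once they are included? Treating low modes after Grimme places each vibration's entropy between that of a harmonic oscillator and that of a free rotor, closer to the rotor the softer the vibration, while zero-point energy and enthalpy stay harmonic. In free energy (Grimme's treatment of low modes, 298 K, 1 atm), the barrier from the separate molecules is 14.6 kcal/mol above its value in electronic energy. The free-energy figure for the step is a 44.3 kcal/mol barrier, in free energy, above the isolated molecules. The barrier is that of one initial conformer.

Now the zero. Does the count begin with the two molecules apart, or with the two of them paired up? From the complex of both partners the electronic barrier is 5.9 kcal/mol higher than from the separated molecules. The paired count gives a 35.6 kcal/mol barrier, in electronic energy, above the two partners' complex. In free energy the same saddle point carries a 37.7 kcal/mol barrier, in free energy, above the complex of both partners. The potential stands in for ωB97M-V/def2-TZVPD.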